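`CCC/[CH:1]=[CH:3]/[CH2:9][O:5][CH:4]=[CH2:7]`

Six atoms make up the ring in which the bonds change: C7, C4, O5, C9, C3 and C1, in that order around the ring, which closes from C1 back to C7 and has a boat shape at the saddle point. All six belong to one open-chain ether, `C=COC/C=C/CCC`, labelled `CCC/[CH:1]=[CH:3]/[CH2:9][O:5][CH:4]=[CH2:7]`. Its oxygen, O5, joins two carbon chains. On one side, O5 carries a vinyl group made up of C4, which bears one hydrogen, and the terminal methylene carbon C7. On the other side, O5 is bound to the methylene carbon C9, and C9 is bound to C3, which is joined by a double bond to C1. C3 and C1 each bear one hydrogen. C1 also carries an unbranched propyl group, the one substituent on the six atoms, and this group stands trans to C9 across the double bond.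

In this step, C7-C1 forms between the two ends of the chain and O5-C9 breaks, C4-O5 rises to a double bond, C9-C3 rises to a double bond, C7-C4 drops to a single bond and C3-C1 drops to a single bond. The product, `C=C[C@H](CC=O)CCC`, labelled `CCC[C@@H:1]([CH2:7][CH:4]=[O:5])[CH:3]=[CH2:9]`, is an aldehyde. C4 is its carbonyl carbon, O5 its carbonyl oxygen and C7 the methylene carbon next to the carbonyl group. C7 is bound to C1, and C1 is now a stereocentre with four different groups: a hydrogen, the propyl group, which stays on this atom, the arm of C7 and C4 that ends in the aldehyde, and a new terminal vinyl group made up of C3 and C9, with C9 as its methylene end.

As drawn, this reaction is a Claisen-type [3,3]-sigmatropic rearrangement of an allyl vinyl or allyl aryl ether, sulfide or amine; a card of that class is counted over 54 such reactions that we have computed ourselves, each with a path that joins its two ends; all of them are computed here along the path that passes through a boat-shaped saddle point, start from a 6-substituted allyl vinyl ether, and vary in the (E) group on the end carbon of the allyl part. A barrier counts from the minimum at the reactant end of the path; all energies are electronic, at ωB97M-V/def2-TZVP//B3LYP-D3(BJ)/def2-SVP in the gas phase. On the card the middle eight tenths of the barriers run from 35.6 kcal/mol to 38.0 kcal/mol, around a median of 37.1 kcal/mol. As an estimate for a member left out, the median of the others has a mean absolute error of 0.7 kcal/mol; for 93% of the members it lies within two kcal/mol. For this reaction the estimate, the median of the other members, is 37.1 kcal/mol. The barrier from the calculation itself is 36.9 kcal/mol. Against the card's middle eight tenths this barrier lies inside the span. At 0.2 kcal/mol too high, the estimate's miss is smaller than the card's mean error of 0.7 kcal/mol. At the saddle point, for C7-C1 eight of ten of the card's reactions have 2.40 Å to 2.48 Å, the card estimates 2.45 Å, and the calculation gives 2.43 Å; for O5-C9 eight of ten of the card's reactions have 1.98 Å to 2.08 Å, the card estimates 2.03 Å, and the calculation gives 2.00 Å. The saddle point is central, judged by how far the bond changes have come.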